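Two new bonds have to be made in `C[N-:8][N+:2]#[C:5]c1cccc(C#N)c1.FC(F)(F)[N:3]=[CH2:7]>>C[N:8]1[N:2]=[C:5](c2cccc(C#N)c2)[N:3](C(F)(F)F)[CH2:7]1`: C5-N3 and N8-C7. On the left, C5 is the carbon of the triple bond C5-N2 and carries the aryl ring with its cyano group. N2 bears the formal positive charge, and its neighbour N8 bears the formal negative charge and a methyl group. In the other partner, N3 carries the trifluoromethyl group and is joined by a double bond to the methylene carbon C7. No bond is drawn as broken outright: N3-C7 drops to a single bond, and C5-N2 is drawn double in the product. The two new links join the ends of both molecules, so a ring of five atoms closes, made up of N8, N2, C5, N3 and C7. The step drawn here, read from left to right, is a 1,3-dipolar cycloaddition of a nitrile imine to an imine.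

The search for the saddle point, where the reacting atoms form a ring of five atoms, and for the minima on both sides ran at B3LYP-D3(BJ)/def2-SVP, in the gas phase. Every other level named here is a single point on those structures. How high does the saddle point stand above the complex of the two partners? How far does that height differ from level to level? And what separates the two ends of the path? Unless something else is named, barriers are counted from the complex of the two partners and given in electronic energy, in the gas phase, at B3LYP-D3(BJ)/def2-SVP.

Three further levels stand beside the geometry's own: B3LYP/def2-SVP keeps its basis set, B3LYP-D3(BJ)/6-31G(d) keeps its functional, and ωB97X-D/def2-TZVP exchanges both. With the basis set held, set against B3LYP-D3(BJ)/def2-SVP, B3LYP/def2-SVP//B3LYP-D3(BJ)/def2-SVP raises the barrier, counted from the complex of the two partners, by 2.0 kcal/mol; both barriers are in electronic energy in the gas phase. With the functional held and the basis set exchanged, set against B3LYP-D3(BJ)/def2-SVP, B3LYP-D3(BJ)/6-31G(d)//B3LYP-D3(BJ)/def2-SVP moves the barrier, counted from the complex of the two partners, by 0.8 kcal/mol: the two values count as about the same; both barriers are in electronic energy in the gas phase. In the third case, set against B3LYP-D3(BJ)/def2-SVP, ωB97X-D/def2-TZVP//B3LYP-D3(BJ)/def2-SVP raises the barrier, counted from the complex of the two partners, by 2.3 kcal/mol; both barriers are in electronic energy in the gas phase. Now the barriers themselves, in the same order of levels, with the geometry's own level at the head: keeping the structures of the saddle point and of the minima on both sides as B3LYP-D3(BJ)/def2-SVP gave them, the barrier in electronic energy above the complex of the two partners in the gas phase is 3.5 kcal/mol at B3LYP-D3(BJ)/def2-SVP, 5.5 kcal/mol at B3LYP/def2-SVP, 2.7 kcal/mol at B3LYP-D3(BJ)/6-31G(d) and 5.8 kcal/mol at ωB97X-D/def2-TZVP.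

Now the two ends of the path. Closing the ring carries a reaction energy that comes to -51.5 kcal/mol in electronic energy between the minima at the two ends of the path at B3LYP-D3(BJ)/def2-SVP in the gas phase. Beside it stand a reaction energy that comes to -49.6 kcal/mol in electronic energy between the minima at the two ends of the path at B3LYP/def2-SVP//B3LYP-D3(BJ)/def2-SVP in the gas phase and a reaction energy that comes to -50.9 kcal/mol in electronic energy between the minima at the two ends of the path at B3LYP-D3(BJ)/6-31G(d)//B3LYP-D3(BJ)/def2-SVP in the gas phase. The remaining level gives a reaction energy that comes to -55.9 kcal/mol in electronic energy between the minima at the two ends of the path at ωB97X-D/def2-TZVP//B3LYP-D3(BJ)/def2-SVP in the gas phase.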